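What does this four-membered ring do when it comes apart, and how firm is the barrier computed for that step?

Let us start with what sits around the ring in `C/C(c1ccco1)=[C:1]1/[CH2:4][C:2](=O)[O:6]1>>CC(c1ccco1)=[C:1]=[O:6].O=[C:2]=[CH2:4]`. The ring holds four atoms: C1, C4, C2 and O6. C4 is a methylene group, with two hydrogens and no other substituent. C2 carries a carbonyl oxygen outside the ring and is bonded to O6, and this is the carbon of the cyclic ester. C1 is bonded to O6 and to C4, and outside the ring it has a double bond to an alkylidene carbon. That alkylidene carbon bears a methyl group and a furan ring, attached through the furan carbon next to the furan oxygen. None of the furan atoms carries a label, and none of its bonds changes in this step.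

The step drawn here, read from left to right, is a [2+2] cycloreversion of a 4-alkylidene beta-lactone to two ketenes.

Two ring bonds break, C4-C1 and C2-O6, and these two share no atom. The remaining two ring bonds stay in place: C4-C2 rises to a double bond, and O6-C1 rises to a double bond. The ring is gone in the products. C1 now bears a double bond to O6 beside its double bond to the alkylidene carbon, and it is the middle carbon of the substituted ketene `CC(=C=O)c1ccco1`, which carries the methyl group and the furan ring. C2 now bears double bonds to its carbonyl oxygen and to C4, and it is the middle carbon of the unsubstituted ketene `[CH2:4]=[C:2]=O`, with C4 as its methylene end.

Geometries from B3LYP-D3(BJ)/def2-SVP; on them electronic energies in the gas phase, barriers from the reactant at its lowest located minimum. Between M06-2X/def2-TZVP and ωB97M-V/def2-TZVP this step's barrier moves by +0.7 kcal/mol: from 49.1 kcal/mol to 49.8 kcal/mol. Among the 55 steps of its class computed alike the median move is +0.5 kcal/mol; between +0.1 kcal/mol and +1.0 kcal/mol lie eight of ten: this step lies inside that span. The class's median move, +0.5 kcal/mol, is small: what counts on a next step of this class computed alike is the allowance: the barrier at M06-2X/def2-TZVP with the median added came within 0.5 kcal/mol of the barrier at ωB97M-V/def2-TZVP in eight of ten or more of these steps. For this step too the sum came within the allowance: 49.6 kcal/mol, 0.2 kcal/mol from its barrier at ωB97M-V/def2-TZVP; with nothing added the two barriers lie 0.7 kcal/mol apart; this step is one of the 55 steps counted.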